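Question: for the step `N#Cc1c(C(F)(F)F)cc(N2C([C@@](N(C[C:4]#[CH:1])C2=O)(c2ccc(cc2)O)C)=O)cc1.[N+:9](=[N:3]c1ccc(cc1)OC)=[N-:7]>>O=C1N(C[c:4]2[n:3]([n:9][n:7][cH:1]2)-c2ccc(OC)cc2)[C@@](c2ccc(cc2)O)(C(=O)N1c1ccc(C#N)c(C(F)(F)F)c1)C`, how large is the barrier, and how long are the forming bonds C1-N7 and C4-N3 at the saddle?

The forecaster thought that the new bonds should form in a single transition state. The forecaster saw the drawings, the changing bonds, the method and the questions, and no number. This is a cycloaddition of an azide to a terminal alkyne that gives the 1,5-triazole.

In the reactants the azide chain runs N3, N9, N7, with the anisyl ring on N3. The alkyne of the substrate has the hydrogen on C1 and the methylene group on C4. In the drawn product N3 is bonded to C4 and N7 is bonded to C1, and the new triazole ring contains N3, N9, N7, C1 and C4.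

The forecaster judged the alkyne to be unactivated apart from a mild inductive pull from the propargylic urea nitrogen. It expected the barrier to be governed mainly by the cost of distorting the two partners. The forecaster expected a penalty on top of that cost from contact between the aryl group and the substituted carbon. It expected a greater penalty from contacts between the two large partners, since some of them should be lost at the transition state. The barrier should therefore lie above the distortion cost alone.

For the lengths, the forecaster reasoned that the terminal nitrogen N7 should approach the terminal carbon C1 easily, so C1-N7 should be the shorter forming bond. It expected C4-N3 to be the longer one because it would join two substituted centres and repulsion between the aryl ring and the methylene group would hold it back.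

Now the calculation. The source of energies and geometries is OrbMol v2, which is a neural network potential. The potential aims to copy ωB97M-V with def2-TZVPD. A small network taught on related steps at the potential's target DFT level corrected geometries and energies alike. Values are gas-phase electronic energy, counted from the complex of both partners.

The calculation gives a barrier that comes to 26.4 kcal/mol. The blind forecast of 23.0 kcal/mol for the barrier lay 3.4 kcal/mol too low. For the step as drawn there is a -65.8 kcal/mol reaction energy from start to end of the path. The start is one located arrangement of the partners, in one conformer, which need not be the lowest.

Next comes the saddle point itself. GFN2-xTB gave the Wiberg bond orders and the charges. The new bonds show C1-N7 with a bond order of 0.28 in the transition state and C4-N3 with a bond order of 0.24. The bonds of the alkyne and azide units show C1-C4 with a bond order of 2.59, N3-N9 with a bond order of 1.45 and N9-N7 with a bond order of 2.07.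

The computed structure has C1-N7 of length 2.12 Å at the saddle. The forecast of 2.12 Å for C1-N7 was right to the printed digit. Next comes C4-N3 at 2.14 Å at the transition state. The guess of 2.28 Å for C4-N3 proved 0.14 Å too long.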